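Start with what you can read off the drawing, the groups on and next to the reacting atoms: `C[CH:3]=O.C=[C:2](C)[NH2:8]>>C=[C:2](C)[C:3](C)=O.[NH3:8]`. A carbon-carbon bond forms, a hydrogen-nitrogen bond forms, a carbon-hydrogen bond breaks and a carbon-nitrogen bond breaks: this pattern the step shares with the other members of its class, steps that start from two molecules, all from a public data set, all recomputed at one level. In the steps of one class the same bonds change and the same ones share an atom; the members have at most 10 non-hydrogen atoms.

What does each molecule bring? One molecule is acetaldehyde, `C[CH:3]=O`. Its carbonyl carbon, C3, carries a methyl group, the carbonyl oxygen and one hydrogen, H3. The other is an enamine, `C=[C:2](C)[NH2:8]`. Its reacting carbon, C2, is the inner carbon of the double bond: it carries the methylene end, a methyl group and an amino group. The nitrogen of that amino group is N8, and as drawn it bears two hydrogens.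

Which bonds change, then? On the aldehyde, C3-H3 breaks. On the enamine, C2-N8 breaks. Between the two molecules, C2-C3 forms, and so does N8-H3. Which atoms make up the ring at the saddle point? You can name them from that list: C2, C3, H3 and N8, a ring of four atoms.

And what do you have at the end? One product is a ketone, whose new carbon-carbon bond is C2-C3: the carbonyl carbon C3 now bears C2 in place of H3, and C2 bears C3 in place of the amino group. The other product is ammonia, where N8 now bears the former H3 as its third hydrogen.

The two barriers told here count from the separated molecules; in this class two molecules meet at the saddle point; all at B3LYP-D3(BJ)/def2-SVP, geometries and harmonic frequencies too, as ideal gases at 298.15 K and 1 atm each. Zero-point energy, thermal enthalpy and entropy all change on the way up; the first two changes, and minus the temperature times the third, make the electronic barrier a free energy of activation. +10.6 kcal/mol: that is the correction of this step, whose barrier is 70.8 kcal/mol in electronic energy and 81.4 kcal/mol in free energy. At the saddle point the two partners travel and tumble as one body; the free motion that is lost shows in the entropy term, +11.6 kcal/mol by itself. +9.7 kcal/mol is the median correction over 130 of the class's steps, and +8.3 kcal/mol to +11.2 kcal/mol holds four in five of them; the step told here lies inside that range. The rule to carry over: electronic barrier plus 9.7 kcal/mol gives the barrier in free energy, within 1.5 kcal/mol for at least four in five counted steps. Here: 70.8 kcal/mol plus 9.7 kcal/mol makes 80.5 kcal/mol, against 81.4 kcal/mol computed: 0.9 kcal/mol apart, inside the margin.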